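`[H]/N=[CH:2]/C.C=[CH:1][N:4](C)C`

Which bonds at C1, C2, N4 and H2 have to be made and broken in `[H]/N=[CH:2]/C.C=[CH:1][N:4](C)C>>[H]/N=[C:2](/C)[N:4](C)C.C=[CH2:1]`, and how high is the barrier of that step?

A class here gathers steps in which the same bonds change; in this step a carbon-hydrogen bond forms, a carbon-nitrogen bond forms, a carbon-hydrogen bond breaks and a carbon-nitrogen bond breaks; its fellow members are steps that start from two molecules, from a public data set, recomputed here. The class takes in which changing bonds share an atom and leaves out all else in a structure; in size the members go up to 9 non-hydrogen atoms.

Let us read the step off the drawing. C1-H2 forms and N4-C2 forms, while C2-H2 breaks and N4-C1 breaks. The molecule on the left is an imine. Its carbon C2 carries a methyl group and the hydrogen H2, and it is double-bonded to a nitrogen that carries one hydrogen of its own. The molecule on the right is an enamine. Its carbon C1 carries one hydrogen, is double-bonded to a methylene carbon and is singly bonded to N4, and N4 carries two methyl groups. Neither molecule has a formal charge, and neither has a ring as drawn. At the saddle point the reacting atoms C1, H2, C2 and N4 form a ring of four atoms, with H2 lying between the two carbons and N4 closing the ring on the other side. Two new molecules come out of the step, also uncharged. One is an amidine, in which C2 bears N4 with its two methyl groups where H2 stood. The other is ethene, in which C1 bears the former H2 where N4 stood.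

One level throughout, B3LYP-D3(BJ)/def2-SVP, geometries and harmonic frequencies included; 298.15 K, ideal gases at 1 atm each; in this class two molecules meet at the saddle point; each barrier is taken from the separated molecules. The Gibbs free energy of activation is the electronic barrier plus the changes in zero-point energy and thermal enthalpy, plus the entropy term, which is minus the temperature times the change in entropy. This step's barrier is 76.6 kcal/mol in electronic energy and 88.1 kcal/mol in free energy: a correction of +11.5 kcal/mol. By itself the entropy term is +13.9 kcal/mol: two molecules that moved freely are one unit at the saddle point, and that motion is now vibration. Over 60 counted steps of the class: a median correction of +11.3 kcal/mol, +8.1 kcal/mol to +12.3 kcal/mol for four in five; this step's correction lies inside that range. The rule to carry over: electronic barrier plus 11.3 kcal/mol gives the barrier in free energy, within 3.2 kcal/mol for at least four in five counted steps. Applied here the rule yields 87.9 kcal/mol, the calculation 88.1 kcal/mol; that leaves 0.2 kcal/mol, which is inside the margin.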